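How high is the barrier when the substrate meets the acetyl dimethylaminopyridinium and the acetate, and which bonds change there?

Let us begin with the drawing: `COC(=O)C1=CC(C)(C)CC[C@H]1[OH:9].CN(C)c1cc[n+:6]([C:5](C)=O)cc1.CC(=O)[O-:7]>>COC(=O)C1=CC(C)(C)CC[C@H]1[O:9][C:5](C)=O.CC(=O)[OH:7].CN(C)c1cc[n:6]cc1`. The substrate has a ring of six carbons. O9 is its hydroxyl oxygen, and H9 sits on O9. The ring carbon bearing O9 has a neighbour that carries the ester group, and that neighbour is double-bonded to the next ring carbon. Beyond that double bond stands a ring carbon with two methyl groups. Now the second partner. C5 is the carbonyl carbon of the acetyl group: it bears a methyl group and a carbonyl oxygen, and it is bonded to N6. N6 is the ring nitrogen and carries the formal positive charge, and the dimethylamino group sits on the ring carbon opposite N6. O7 is an oxygen of the acetate and carries the formal negative charge.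

Comparing the two sides of the drawing, O9-C5 forms and H9-O7 forms, while C5-N6 breaks and O9-H9 breaks. The drawing shows an acyl transfer from an acyl pyridinium ion to an alcohol, with a carboxylate taking the proton.

So what does the saddle point look like? How close are O9 and C5 there? Where does H9 lie between O9 and O7? How long is C5-N6?

The optimised structure has an O9-C5 separation of 1.97 Å and H9-O7 at 1.26 Å and C5-N6 at 1.52 Å and O9-H9 at 1.16 Å at the saddle. For comparison, the bonds that break show a C5-N6 separation of 1.46 Å at the path's reactant end and an O9-H9 distance of 1.00 Å in the path's first minimum. The bonds that form show O9-C5 of length 1.36 Å at the product end of the path and an H9-O7 distance of 0.98 Å at the product end.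

Next comes bond order: GFN2-xTB gave the bond orders, of Wiberg's kind. How much bonding does each partner pair carry in that one structure? For the new bonds the calculation finds O9-C5 with a bond order of 0.29 at the saddle and H9-O7 with a bond order of 0.37. For the old bonds it has C5-N6 with a bond order of 0.84 and O9-H9 with a bond order of 0.46.

That leaves your question about the energy. Behind both energies and geometries stands OrbMol v2 (a neural network potential). The potential was fitted to ωB97M-V/def2-TZVPD. A small network taught on like steps at the potential's target DFT level corrected the electronic energies. For the energies, barriers count from the starting minimum, as gas-phase electronic energy; at the start of the path the molecules lie together as one complex. How high is the climb to this saddle point? The calculation shows an 8.1 kcal/mol barrier. And where does the step end? On the product side we find a -13.2 kcal/mol reaction energy between the minima at either end, with the products together as one complex. The start is one located arrangement of the partners, in one conformer, which need not be the lowest. The electronic energies hold no zero-point energy, and a hydrogen moves in this step. The path ends with the pyridine off the carbon, and a shallow adduct in between cannot be ruled out at the reference level.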